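Structures before anything else: `Oc1c([c:2]c(cc1CN1CCCC1)N(C[CH:1]=[CH2:7])C(c1c(cccc1C)C)=O)CN1CCCC1>>Cc1cccc(c1C(=O)N1c2cc(c(c(CN3CCCC3)[c:2]2[C@@H:1](C1)[CH2:7])O)CN1CCCC1)C`. C2 carries the unpaired electron in the reactant and is a ring carbon of the hydroxyl-bearing ring. One neighbour of C2 bears the amide nitrogen, and the other bears a pyrrolidinylmethyl group. That nitrogen also carries a dimethylbenzoyl group and the allyl group, where C1 is the internal alkene carbon and C7 the terminal one. C1-C2 forms, and C7-C1 drops to a single bond. The product has the unpaired electron on C7.

The drawing shows a closure of a five-membered ring by an aryl radical onto an allyl group.

The forecaster reasoned that an aryl radical would be very reactive because its unpaired electron would sit in an in-plane orbital, not delocalised into the ring. A new carbon-carbon single bond in place of the alkene pi bond should make the step strongly exothermic. A primary alkyl radical in place of the aryl radical should add to that. The forecaster reasoned that the tether would place C1 within reach of the radical orbital. It expected an early, reactant-like transition state. The forecaster judged that the aminomethyl group near C2 would have a small effect on the barrier.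

The computed saddle point has C1-C2 of length 2.32 Å in the transition state, against C1-C2 measuring 1.53 Å at the product end of the path. The blind guess of 2.30 Å for C1-C2 in the transition structure is 0.02 Å shorter than the calculated value. For the alkene bond, the three structures give C7-C1 measuring 1.32 Å at the reactant end of the path, C7-C1 measuring 1.35 Å at the saddle and C7-C1 measuring 1.49 Å at the path's end.

Now the energies: gas-phase electronic energy is meant, counted from the minimum on the reactant side. The origin of both energies and geometries is OrbMol v2, a neural network potential. For this step the calculation finds a barrier of 4.0 kcal/mol. The blind guess of 5.5 kcal/mol for the barrier lies 1.5 kcal/mol over the calculated value. Last comes a reaction energy that comes to -34.8 kcal/mol from the first minimum to the last. The path began from one starting conformer. The potential imitates ωB97M-V/def2-TZVPD.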